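On the aldehyde `Fc1cc(F)cc(C[CH:5]=[O:6])c1`, the carbonyl carbon C5 carries one hydrogen and a methylene group, and that methylene group bears a benzene ring with two fluorine atoms; O6 is the carbonyl oxygen. On the diene `O=C[C:7]([CH:4]=[CH2:1])=[CH2:8]`, C1 and C8 are the two terminal methylene carbons, C4 bears one hydrogen, and C7 carries the formyl group. The reaction of these two molecules is drawn as `O=C[C:7]([CH:4]=[CH2:1])=[CH2:8].Fc1cc(F)cc(C[CH:5]=[O:6])c1>>O=C[C:7]1=[CH:4][CH2:1][O:6][C@@H:5](Cc2cc(F)cc(F)c2)[CH2:8]1`. Two bonds form in it, C8-C5 and C1-O6, and the reacting atoms C1, C4, C7, C8, C5 and O6 make up a ring of six atoms. As drawn, C5-O6 drops to a single bond, C8-C7 and C4-C1 drop to single bonds, and C7-C4 rises to a double bond.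

The other members differ from this one at a single place, the group on C7. The diene is `[CH2:1]=[CH:4][C:7](=[CH2:8])Cl` in the chloro member, `[CH2:1]=[CH:4][C:7](=[CH2:8])Br` in the bromo member, `[CH2:1]=[CH:4][C:7](=[CH2:8])C(F)(F)F` in the trifluoromethyl member and `[CH2:1]=[CH:4][C:7](=[CH2:8])C` in the methyl member. The aldehyde is the same molecule throughout. C7 takes part in neither new bond, yet it is joined directly to C8, the diene end of the new carbon-carbon bond, and to C4. From C1, the atom that takes up the oxygen, it stands two bonds away.

The drawn groups fall into two sets. In the chloro and bromo members a halogen atom is bonded straight to C7. In the formyl, trifluoromethyl and methyl members C7 is bonded to a carbon atom, which bears oxygen and hydrogen in the formyl group, three fluorine atoms in the trifluoromethyl group and three hydrogen atoms in the methyl group.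

Several questions are open at this point. How high is the barrier for each diene? Do the two halogen members stand side by side, and do the three carbon-bonded members? Does the energy of the whole reaction change from member to member along with the barrier? Which of the two new bonds, C8-C5 or C1-O6, has come further at the transition state, and how evenly do the two change?

The setting, unless another is named: electronic energy, ωB97M-V/def2-TZVP//B3LYP-D3(BJ)/def2-SVP, the gas phase, with a barrier measured from the separated molecules. The calculation ranks the five dienes in rising order of the barrier in electronic energy above the separated molecules at ωB97M-V/def2-TZVP//B3LYP-D3(BJ)/def2-SVP in the gas phase: the chloro member, 22.9 kcal/mol, and the bromo member, 23.0 kcal/mol, and the formyl member, 23.1 kcal/mol, and the methyl member, 23.4 kcal/mol, and the trifluoromethyl member, 23.6 kcal/mol, about the same. The whole series spans a range of 0.7 kcal/mol between the lowest and the highest value of the barrier in electronic energy above the separated molecules at ωB97M-V/def2-TZVP//B3LYP-D3(BJ)/def2-SVP in the gas phase in the series.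

Next comes the other end of the path, the ring product, such as `O=C[C:7]1=[CH:4][CH2:1][O:6][C@@H:5](Cc2cc(F)cc(F)c2)[CH2:8]1` for the formyl member and `C[C:7]1=[CH:4][CH2:1][O:6][C@H:5](Cc2cc(F)cc(F)c2)[CH2:8]1` for the methyl member. Each product keeps its group on C7, now on the ring double bond between C7 and C4, and O6 stands in the ring between C1 and C5. The five reactions line up in rising order of the reaction energy in electronic energy between the separate, relaxed molecules of the two sides at ωB97M-V/def2-TZVP//B3LYP-D3(BJ)/def2-SVP in the gas phase: the formyl member, -33.3 kcal/mol, and the trifluoromethyl member, -32.5 kcal/mol, about the same; the bromo member, -30.5 kcal/mol, and the chloro member, -30.3 kcal/mol, and the methyl member, -29.9 kcal/mol, about the same.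

The transition state itself is the next thing to look at. By bond order is meant the Wiberg bond order in the IAO basis, at B3LYP-D3(BJ)/def2-SVP. Where do the two new bonds stand in the halogen members? The optimised structures have 2.02 Å for C8-C5 and 2.08 Å for C1-O6 at the transition state of the chloro member, and 2.03 Å for C8-C5 and 2.08 Å for C1-O6 at the transition state of the bromo member. For the three carbon-bonded members, the computed geometries have 2.02 Å for C8-C5 and 2.11 Å for C1-O6 at the transition state of the methyl member, 2.06 Å for C8-C5 and 2.07 Å for C1-O6 at the transition state of the formyl member, and 2.06 Å for C8-C5 and 2.04 Å for C1-O6 at the transition state of the trifluoromethyl member. Which bond has come further in the methyl and chloro members? At the transition state of the methyl member, C8-C5 is further along than C1-O6, and at the transition state of the chloro member, C1-O6 is less advanced than C8-C5.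

How evenly do the two bonds change from member to member? The two halogen members come to a synchronicity of 0.81 at the transition state of the chloro member and a synchronicity of 0.82 at the transition state of the bromo member. The carbon-bonded members show a synchronicity of 0.79 at the transition state of the methyl member, a synchronicity of 0.86 at the transition state of the formyl member and a synchronicity of 0.88 at the transition state of the trifluoromethyl member.

How far along the way from reactants to product does the saddle point lie for the new bonds? On average the two forming bonds stand at 40% of their change in bond order at the transition state of the formyl member, and on average the two forming bonds stand at 40% of their change in bond order at the transition state of the methyl member. For the halogen members, on average the two forming bonds stand at 41% of their change in bond order at the transition state of the chloro member, and on average the two forming bonds stand at 41% of their change in bond order at the transition state of the bromo member. On average the two forming bonds stand at 41% of their change in bond order at the transition state of the trifluoromethyl member, and the transition state is central in all five members.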